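`C[BH-:7](C)[N+:2](C)=[C:6]1CCC1`

H7-C6 is the bond that forms and B7-H7 is the bond that breaks in the reaction `C[BH-:7](C)[N+:2](C)=[C:6]1CCC1>>C[B:7](C)[N:2](C)[CH:6]1CCC1`. As drawn, from left to right, this step is a hydride shift from boron to carbon in the Lewis adduct of a borane and an imine. The step starts from the Lewis adduct of the borane and the imine, and the B-N bond stays; the saddle point and the path are computed here for that adduct alone, in the gas phase. The reactant, `C[BH-:7](C)[N+:2](C)=[C:6]1CCC1`, is one neutral molecule with two formal charges: minus on boron B7, plus on nitrogen N2. B7 carries H7 and two methyl groups. The imine portion of this molecule is built on a four-membered carbon ring. C6 is the ring atom double-bonded to N2, and it bears no hydrogen in the reactant. The old and the new partner of H7 are both bonded to N2. The product, `C[B:7](C)[N:2](C)[CH:6]1CCC1`, is an aminoborane, again one neutral molecule, and it carries no formal charge at any atom. New on the product side is H7-C6, which gives C6 a single hydrogen. Gone from the product side is B7-H7, which leaves B7 with three bonds. C6-N2 drops to a single bond. Each side of the drawing holds exactly one molecule. Everything here is at B3LYP-D3(BJ)/def2-SVP in the gas phase, the geometries and harmonic frequencies too; in this class one molecule becomes another; both reaction energies are differences between the reactant and the product, each at its lowest located minimum, product side less reactant side. For this step the calculation gives a reaction energy of -26.8 kcal/mol in electronic energy and of -24.6 kcal/mol with zero-point energy: its correction is +2.2 kcal/mol. With the count of molecules unchanged no vibration is won from free motion or lost to it; each vibration holds zero-point energy even at absolute zero, and the correction comes from how stiff the vibrations are on either side. Whatever the class, over 14,077 computed steps in which one molecule becomes another, the largest with 26 non-hydrogen atoms, the middle one of the corrections is 0.0 kcal/mol; four in five stay between -0.9 kcal/mol and +1.8 kcal/mol; where no class is known, nothing is added to the electronic reaction energy; keep a margin of 1.8 kcal/mol. Among 90 counted steps of this class the median correction is +1.8 kcal/mol; +1.1 kcal/mol to +2.8 kcal/mol holds four in five; this step lies inside that range. For a further step of the class: add 1.8 kcal/mol to its electronic reaction energy to obtain the one with zero-point energy; margin 1.0 kcal/mol, as far as that range reaches from the median; such a margin covers the correction alone and says nothing of how accurate either reaction energy is. This step by the coarser rule: -26.8 kcal/mol unchanged, against -24.6 kcal/mol from the calculation, a gap of 2.2 kcal/mol, outside that rule's margin of 1.8 kcal/mol. Worked with the class's median, -26.8 kcal/mol plus 1.8 kcal/mol comes to -25.0 kcal/mol, 0.4 kcal/mol from the computed -24.6 kcal/mol, inside the class's margin of 1.0 kcal/mol; of the two the class's rule lands nearer.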